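`COC[C@H:1]1C[NH:9]1`

N9-H1 forms and C1-H1 breaks, as the drawing of the step has it: `COC[C@H:1]1C[NH:9]1>>COC[C-:1]1C[NH2+:9]1`. A class here gathers steps in which the same bonds change; in this step a hydrogen-nitrogen bond forms and a carbon-hydrogen bond breaks; its fellow members are steps that start from one molecule, from two public data sets, recomputed here. Of a structure only the changing bonds, and which of them have an atom in common, decide on membership; 9 non-hydrogen atoms is the largest member's size.

The reactant is a neutral aziridine, a three-membered ring made up of C1, N9 and one methylene carbon. C1 is a stereocentre with four different neighbours: H1, N9, the ring methylene and a methoxymethyl side chain. That chain runs from C1 through a second methylene carbon to an ether oxygen, and a methyl group closes it off. N9 is bonded to C1 and to the ring methylene, and it carries one hydrogen of its own, so it is a secondary amine nitrogen with no formal charge. The two reacting heavy atoms, C1 and N9, are direct neighbours in the ring, and H1 passes from one to the other. In the product, C1 bears a formal negative charge and no hydrogen, and it has lost its stereo mark. N9 bears two hydrogens and a formal positive charge. The two opposite formal charges stand on directly bonded atoms.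

Counted from the minimum at the reactant end of the path: electronic energies, gas phase, geometries from B3LYP-D3(BJ)/def2-SVP throughout. The barrier of this step: 64.0 kcal/mol at B3LYP-D3(BJ)/def2-SVP; 63.6 kcal/mol at ωB97M-V/def2-TZVP; the move, -0.4 kcal/mol. Over 223 steps of the class, computed alike, that change has a median of -0.8 kcal/mol; its middle eight tenths run from -2.2 kcal/mol to +1.9 kcal/mol: this step lies inside that span. A median move of -0.8 kcal/mol is less than the scatter around it: the allowance counts for more than the median; what carries over to a next step computed alike is the barrier at B3LYP-D3(BJ)/def2-SVP plus the class's median, with an allowance of 2.7 kcal/mol, as an estimate of the barrier at ωB97M-V/def2-TZVP: of the steps counted, eight of ten or more bear that out. This step itself: 64.0 kcal/mol at B3LYP-D3(BJ)/def2-SVP against 63.6 kcal/mol at ωB97M-V/def2-TZVP, 0.4 kcal/mol apart; with the median added 63.2 kcal/mol, 0.4 kcal/mol apart: within the allowance. This step is one of the 223 steps counted.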